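`CC(C)/[CH:2]=[S+:5]/[O-:3].O=[N+]([O-])c1cccc([C:9]#[CH:7])c1>>CC(C)[C@H:2]1[S:5][O:3][C:9](c2cccc([N+](=O)[O-])c2)=[CH:7]1`

`CC(C)/[CH:2]=[S+:5]/[O-:3].CC(C)(C)[C:9]#[CH:7]>>CC(C)[C@H:2]1[S:5][O:3][C:9](C(C)(C)C)=[CH:7]1`

Each of the two reactions drawn here, read from left to right, is a 1,3-dipolar cycloaddition of a sulfine (a thiocarbonyl oxide) to an alkyne.

The single change between the two structures lies on C9 of the alkyne: the 3-nitrophenyl member carries a 3-nitrophenyl group there, the tert-butyl member a tert-butyl group. That group stands directly on an atom that gains a bond. In the 3-nitrophenyl member a benzene ring is joined to C9 through one ring carbon, and the nitro group lies further off, at the meta position of that ring. In the tert-butyl member C9 is joined to a quaternary carbon that carries three methyl groups. Each alkyne is terminal: C7 carries a hydrogen and is triply bonded to C9. The other molecule is common to both members. It is the sulfine, in which C2 carries a hydrogen and an isopropyl group and is doubly bonded to S5, and S5 is bonded to O3; S5 has the formal positive charge and O3 the formal negative charge. In both members two bonds form, C2-C7 and O3-C9, and none breaks as drawn. C2-S5 drops to a single bond. C7-C9 drops to a double bond. Each product is a neutral five-membered ring running C2, S5, O3, C9, C7 and back to C2, with sulfur and oxygen side by side. C2 is a stereocentre in each product.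

No structure is optimised anew for either level: the geometries are those of B3LYP-D3(BJ)/def2-SVP; two barriers that lie 1.0 kcal/mol or less apart count as too close to call; both members' barriers are counted from the separated molecules; the barriers are told in electronic energy, in the gas phase. The barriers at B3LYP-D3(BJ)/def2-SVP are 9.1 kcal/mol for the 3-nitrophenyl member and 8.5 kcal/mol for the tert-butyl member; with 0.6 kcal/mol between the two, the barriers are too close to call. For the 3-nitrophenyl member the barrier at B3LYP-D3(BJ)/def2-TZVP is 16.0 kcal/mol, for the tert-butyl member it is 17.2 kcal/mol, a gap of 1.2 kcal/mol with the 3-nitrophenyl member as the lower. Set against B3LYP-D3(BJ)/def2-SVP, B3LYP-D3(BJ)/def2-TZVP moves the 3-nitrophenyl member's barrier by +6.9 kcal/mol and the tert-butyl member's by +8.7 kcal/mol; the tert-butyl member's barrier less the 3-nitrophenyl member's makes a gap of -0.6 kcal/mol before the change and of +1.2 kcal/mol after, a move of 1.8 kcal/mol. Taking the counted pairs of the class together, 562 pairs of 457 reactions, the median size of a barrier's move is 8.1 kcal/mol, that of a gap's move 0.6 kcal/mol; 1.0 kcal/mol or less holds for eight of ten gaps; of the 276 pairs whose gap is called at B3LYP-D3(BJ)/def2-SVP, the order is kept at B3LYP-D3(BJ)/def2-TZVP by 217, turned round by none and too close to call for 59; this pair is among those counted. For a further pair of this class, what the gap is at B3LYP-D3(BJ)/def2-SVP serves as the estimate at B3LYP-D3(BJ)/def2-TZVP, and 1.0 kcal/mol is what eight of ten keep within; against a gap's 0.6 kcal/mol, a barrier's own median move is 8.1 kcal/mol: twice as much or more; the 1.0 kcal/mol comes from the spread of the gaps' moves and holds nothing of the error of either level. For this pair the gap's move is 1.8 kcal/mol: beyond the 1.0 kcal/mol of eight in ten; the order of the two is too close to call at B3LYP-D3(BJ)/def2-SVP and called at B3LYP-D3(BJ)/def2-TZVP, with the 3-nitrophenyl member the lower.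

How often such an estimate holds was counted on some computed cases of the class; for further cases it may hold less often.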